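Bonds to make and break, by label, straight from the reaction as drawn: `[CH:2]#[N+:9][NH-:4].O=[N+]([O-])/[CH:8]=[CH:3]/C1CC1>>O=[N+]([O-])[C@@H:8]1[CH:2]=[N:9][NH:4][C@H:3]1C1CC1`. The step drawn here, read from left to right, is a 1,3-dipolar cycloaddition of a nitrile imine to an alkene.

Two new bonds have to be made: C2-C8 and N4-C3. Nothing breaks outright. C2-N9 is a triple bond on the left and a double bond on the right, and C8-C3 drops to a single bond. N9-N4 is drawn single on both sides of the arrow.

Now the partners, for later me. `[CH:2]#[N+:9][NH-:4]` is a chain of three heavy atoms: C2 carries one hydrogen and is triply bonded to N9, N9 carries the formal plus charge and no hydrogen, and N4 carries one hydrogen and the formal minus charge. `O=[N+]([O-])/[CH:8]=[CH:3]/C1CC1` is an alkene with a substituent at each end: C8 bears the nitro group and one hydrogen, C3 bears the cyclopropyl group and one hydrogen, and the two substituents are drawn trans across C8-C3. The nitro group has its own formal charges on both sides of the arrow, and the cyclopropyl group is drawn unchanged.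

So the two ends of the chain meet the two alkene carbons: C2 pairs with the nitro-bearing C8, and N4 pairs with the cyclopropyl-bearing C3.

The product `O=[N+]([O-])[C@@H:8]1[CH:2]=[N:9][NH:4][C@H:3]1C1CC1` has a new five-membered ring, closed by C2-C8 and N4-C3. The formal charges on N9 and N4 are gone, and C8 and C3 are now stereocentres, each drawn with a defined configuration.

On geometries from B3LYP-D3(BJ)/def2-SVP throughout: electronic energies in the gas phase, with barriers from the separated molecules. +2.8 kcal/mol: by so much this step's barrier moves from B3LYP-D3(BJ)/def2-SVP, 2.1 kcal/mol, to ωB97M-V/def2-TZVP, 4.9 kcal/mol. The 173 steps of its class computed alike show +3.7 kcal/mol in the median for that change, eight of ten between +3.0 kcal/mol and +5.3 kcal/mol: this step lies under the lower end of that span. The barrier at B3LYP-D3(BJ)/def2-SVP with the class's median added came within 1.6 kcal/mol of the barrier at ωB97M-V/def2-TZVP in eight of ten or more of these steps: allow for as much on a next step of the class. This step's own sum, 5.8 kcal/mol, misses its barrier at ωB97M-V/def2-TZVP by 0.9 kcal/mol: within the allowance; that allowance is the span's longer side: a step can lie beyond the nearer end of the span and within the allowance; taken as it is, the barrier at B3LYP-D3(BJ)/def2-SVP misses that at ωB97M-V/def2-TZVP by 2.8 kcal/mol; this step is one of the 173 steps counted.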